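Notes on `c1cc([C:5]#[CH:3])ccn1.C[S:7][OH:4]>>C[S@:7](/[CH:3]=[CH:5]/c1ccncc1)=[O:4]`: C5 carries the pyridine ring, joined at the ring carbon opposite the ring nitrogen, and C3 is the terminal alkyne carbon, holding its own hydrogen. That makes the alkyne partner a pyridine with an ethynyl substituent. The other molecule is methanesulfenic acid: S7 bears a methyl group and O4, and O4 bears H4. Now the changes. H4 moves off oxygen, so O4-H4 breaks, and it lands on the inner alkyne carbon, where C5-H4 forms. At the terminal carbon, sulfur attaches and C3-S7 forms. The triple bond C5-C3 is left as a double bond. What comes out is a vinyl sulfoxide: the sulfur and the pyridine ring stand trans across the new alkene, and O4, now without its hydrogen, is drawn doubly bonded to S7, which has become a stereogenic centre.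

For this reaction's class there is a card (the numbers of one class's reactions, counted together), made from 43 reactions that we computed ourselves; as drawn, each is a syn addition of a sulfenic acid to an alkyne over five centres, giving the vinyl sulfoxide; they all pair a terminal alkyne with methanesulfenic acid or another sulfenic acid; of each the card counts the path that forms the new stereogenic double bond in the (E) form. The card's members are told apart by the group on the triple bond and the group on the sulfur of a sulfenic acid; no other drawn feature differs among them. Electronic energies throughout, at ωB97M-V/def2-TZVP//B3LYP-D3(BJ)/def2-SVP in the gas phase; barriers are measured from the separated molecules. The barriers on the card centre on a median of 14.5 kcal/mol and, for eight of ten, stay between 9.9 kcal/mol and 17.8 kcal/mol. For a member left out, the estimate by the others' median lies 2.6 kcal/mol from its calculated barrier on the mean; it comes within two kcal/mol for 42% of the members. The estimate for this reaction is 14.6 kcal/mol: the median of the members beside it. This reaction's barrier from the calculation itself is 13.1 kcal/mol. This reaction's barrier falls inside the span of eight of ten of the card's barriers. At 1.5 kcal/mol too high, the estimate's miss is smaller than the card's mean error of 2.6 kcal/mol. At the saddle point, C5-H4 measures 1.41 Å to 1.57 Å in eight of ten of the card's reactions, 1.49 Å by the card's estimate and 1.57 Å in the calculation; C3-S7 measures 2.28 Å to 2.38 Å in eight of ten of the card's reactions, 2.33 Å by the card's estimate and 2.22 Å in the calculation; O4-H4 measures 1.09 Å to 1.19 Å in eight of ten of the card's reactions, 1.14 Å by the card's estimate and 1.10 Å in the calculation.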